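`c1(ccc2c(C)c(N3CCN(CC3)C)c(oc2c1)=O)[O:3][C@H:7]1[CH2:1][CH2:2][C@@H:5]([CH2:6]C)[CH2:8][CH2:4]1`

Two groups sit beside the ring we care about: O3 on C7, which leads out to the coumarin with its methyl and methylpiperazine, and the ethyl group on C5, attached through C6. We draw the whole molecule here: `c1(ccc2c(C)c(N3CCN(CC3)C)c(oc2c1)=O)[O:3][C@H:7]1[CH2:1][CH2:2][C@@H:5]([CH2:6]C)[CH2:8][CH2:4]1` The part that moves is the six-membered carbon ring C5-C8-C4-C7-C1-C2, and the coumarin hangs from it through O3. The step is a cyclohexane ring passing out of its chair. C6 on C5 is axial and O3 on C7 is equatorial in the starting chair. OrbMol v2 (a neural network potential) yielded coordinates and energies.

The forecaster saw the start as the less comfortable of the ring's two chairs, with the ethyl group pressing on the axial hydrogens on its side of the ring. The coumarin, far off behind O3, looked like a passenger that might add a small dispersion contact but would not steer the ring, and the piperazine was more remote still. Taking the unsubstituted ring as a reference, the forecaster reasoned that the axial ethyl group had already raised this start part of the way up. Some of that strain seemed likely to go as the ring flattened and twisted, since C5 and C7 lie across the ring from each other and a cis pair there could point outward in a twist-boat. The barrier was therefore judged to fall only modestly below the parent's, because the top still carried eclipsed torsions and only partial relief for the ethyl group. The twist-boat was judged to fall further, by about the full axial penalty, with the oxygen's small preference adding little.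

Now we turn to the calculation. The potential was built to copy ωB97M-V with def2-TZVPD. The two minima are a chair and a twist-boat. Gas-phase electronic energy is meant, counted from the first minimum. On the board we write a 10.8 kcal/mol barrier. The path started from a single initial conformer. For the barrier the forecast came to 9.7 kcal/mol, 1.1 kcal/mol too low. Counted from the start, the final form is 3.9 kcal/mol higher. For end minus start the forecast stood at 4.2 kcal/mol, 0.3 kcal/mol too high. Beside these we add 6.9 kcal/mol for the reverse step. The total pucker of the ring goes from 0.57 Å in the chair to 0.58 Å at the top of the barrier and to 0.78 Å in the twist-boat. A chair with an axial group need not be the lower of the ring's two chairs. Other ways out of this chair, and the other chair, were not computed.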